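The forecaster could see the two drawn structures, the list of bonds that change, the method and the medium; it could see no energy, no length and no bond order from the calculation. The reaction as drawn is `[CH:9]#[N+:6][O-:5].C=CC(=O)[CH:2]=[CH2:4]>>C=CC(=O)[C@@H:2]1[CH:9]=[N:6][O:5][CH2:4]1`. To name the molecules, partner A is `[CH:9]#[N+:6][O-:5]`, which bears O5, N6 and C9, and partner B is `C=CC(=O)[CH:2]=[CH2:4]`, which bears C2 and C4. In partner A the three labelled atoms stand in a row, with a formal positive charge on N6 and a formal negative charge on O5. In partner B a ketone carbon carries two vinyl groups, and only one of them takes part: its inner carbon is C2, bonded to the carbonyl carbon, and its outer methylene carbon is C4. The product `C=CC(=O)[C@@H:2]1[CH:9]=[N:6][O:5][CH2:4]1` holds a ring of five atoms made of C2, C9, N6, O5 and C4, with the acyl group on C2. C9-C2 forms and O5-C4 forms. C2-C4 drops to a single bond.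

From these structures the forecaster reasoned toward a barrier. It thought that the carbonyl group would polarise the reacting alkene and leave C4 as its electron-poor end. It mistook the carbon end of partner A for the nucleophilic one, which in a nitrile oxide is the oxygen. From that mistaken premise the forecaster judged that the pairing of C9 with C2 would be the electronically less comfortable way round. The barrier was expected to lie somewhat above that of a plain terminal alkene with the same partner, and the forecaster reasoned that the loss of translational and rotational freedom on joining two molecules would add to it. The forecaster argued that the acyl group would bring the alkene orbitals down and keep the reaction feasible. For the geometry, the forecaster pictured two forming bonds of only mildly unequal length. It thought that C4 would accept the oxygen reasonably well and that the carbon-carbon contact at the substituted C2 would therefore be somewhat the longer of the two. Both distances were expected to be long against the final bonds. The forecaster inferred that a strongly exergonic ring closure should have its transition state early on the path.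

Geometry comes first in the calculated results. At the saddle point the reacting atoms form a ring of five atoms, and the enone is s-cis. The optimised structure has C9-C2 measuring 2.24 Å at the transition state, against C9-C2 measuring 1.52 Å at the product end of the path. The blind forecast of 2.25 Å for C9-C2 at the transition state is 0.01 Å longer than the calculated value and counts as a hit. The carbon-oxygen contact appears as O5-C4 measuring 2.21 Å, and the finished ring has O5-C4 measuring 1.45 Å at the product end of the path. On this second distance, the blind forecast of 2.20 Å for O5-C4 at the transition state is 0.01 Å shorter than the calculated value and counts as a hit.

How far have the bonds come by then? A convention is needed here: charges are IAO charges and bond orders are Wiberg bond orders in the IAO basis, at B3LYP-D3(BJ)/def2-SVP. By that count, C9-C2 stands at 29% of its change in bond order at the transition state, and O5-C4 stands at 30% of its change in bond order. The bonds that give up order stand at a C9-N6 bond order of 2.17, a C2-C4 bond order of 1.58 and an N6-O5 bond order of 1.42. As for the place of the saddle point on the path, the blind forecast that the transition state would be early holds: the transition state is early.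

The energies remain, and they need a convention too: unless something else is named, an energy here is a free energy (low modes after Grimme, 1 atm) at M06-2X/def2-TZVP on geometries from B3LYP-D3(BJ)/def2-SVP in the gas phase, and a barrier is counted from the separated molecules. The ring closure as a whole has a reaction energy in free energy (low modes after Grimme, 1 atm) between the separate, relaxed molecules of the two sides at M06-2X/def2-TZVP//B3LYP-D3(BJ)/def2-SVP in the gas phase that comes to -27.8 kcal/mol. The climb to the saddle point is a barrier in free energy (low modes after Grimme, 1 atm) above the separated molecules at M06-2X/def2-TZVP//B3LYP-D3(BJ)/def2-SVP in the gas phase that comes to 27.1 kcal/mol. The blind forecast of 22.0 kcal/mol for the barrier in free energy (low modes after Grimme, 1 atm) above the separated molecules at M06-2X/def2-TZVP//B3LYP-D3(BJ)/def2-SVP in the gas phase lies 5.1 kcal/mol under the calculated value.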